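`Cl[C:9]#[N+:7][O-:5].C/[N:2]=[CH:8]/CC(F)F>>C[N:2]1[C:9](Cl)=[N:7][O:5][C@@H:8]1CC(F)F`

`C=C[C:9]#[N+:7][O-:5].C/[N:2]=[CH:8]/CC(F)F>>C=C[C:9]1=[N:7][O:5][C@H:8](CC(F)F)[N:2]1C`

The two reactions shown share their class: either one, taken from left to right as drawn, is a 1,3-dipolar cycloaddition of a nitrile oxide to an imine.

A single group separates the two structures: the chloro member carries a chlorine atom on C9, and the vinyl member carries a vinyl group on that carbon. The left-hand side of each reaction holds two separate molecules. One is the nitrile oxide, a chain of C9, N7 and O5, with C9 triple-bonded to N7, a positive formal charge on N7 and a negative formal charge on O5. The other is the imine that both members share, with N2 double-bonded to C8; N2 bears a methyl group and C8 a difluoroethyl group. The right-hand side of each reaction holds one molecule, built on a five-membered ring of C9, N7, O5, C8 and N2, and the two formal charges are gone. That side has two bonds that the left-hand side lacks: C9-N2 and O5-C8. No pair of bonded atoms comes apart: C9-N7 drops to a double bond, and N2-C8 drops to a single bond. The changed group sits directly on C9, an atom whose bonds change. On the left-hand side C9 is the carbon end of the nitrile oxide; on the right-hand side it is the ring carbon between N2 and N7.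

Gas phase and electronic energy are common to the four reaction energies; right-hand side less left-hand side, taken between the separate, relaxed molecules of the two sides: that is either member's reaction energy; structures are not part of the comparison: reactants and products are those optimised at B3LYP-D3(BJ)/def2-SVP for both levels; two reaction energies within 1.0 kcal/mol of each other are too close to call; otherwise the more negative one is named as the lower.

At B3LYP/def2-SVP, -43.8 kcal/mol is computed as the reaction energy of the chloro member, -31.8 kcal/mol as that of the vinyl member; the difference comes to 12.0 kcal/mol, and the lower value belongs to the chloro member.

The chloro member has a reaction energy of -51.8 kcal/mol at B3LYP-D3(BJ)/def2-SVP, the vinyl member one of -40.1 kcal/mol; the difference comes to 11.7 kcal/mol, and the lower value belongs to the chloro member.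

The difference, the vinyl member's reaction energy less the chloro member's, is what a formal exchange would cost or give: the vinyl member's reaction forwards together with the chloro member's backwards.

From B3LYP/def2-SVP to B3LYP-D3(BJ)/def2-SVP, -8.0 kcal/mol is the shift of the chloro member's reaction energy and -8.3 kcal/mol that of the vinyl member's: the difference goes from +12.0 kcal/mol to +11.7 kcal/mol, a change of 0.3 kcal/mol.

For 81 counted pairs from 67 reactions of the class, the median shift of a reaction energy is 7.3 kcal/mol in size, the median change of a difference 1.4 kcal/mol; eight in ten differences change by 2.0 kcal/mol or less; for the 59 pairs that can be ranked at B3LYP/def2-SVP, the ranking at B3LYP-D3(BJ)/def2-SVP is the same in 54, reversed in none and too close to call in 5; the pairs counted for the class include this pair.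

Given a further pair from this class, take the difference at B3LYP-D3(BJ)/def2-SVP to be its value at B3LYP/def2-SVP: within 2.0 kcal/mol of that value eight times out of ten; of the 59 ranked pairs the ranking survives in 54; single reaction energies are shifted at least twice as much, 7.3 kcal/mol against 1.4 kcal/mol in the median; agreement between the two settings is counted; the accuracy of either level is a separate matter.

This pair: a change of 0.3 kcal/mol in the difference, within the 2.0 kcal/mol that covers eight pairs in ten; the ranking is the same both times: the chloro member lies lower at B3LYP/def2-SVP and at B3LYP-D3(BJ)/def2-SVP.

How often such an estimate holds was counted on some computed cases of the class; for further cases it may hold less often.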